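The bonds that have to be made and broken carry their atom labels in the reaction as drawn: `C[CH2:1]CC(O)(O)[CH:9]=[O:7]>>C[CH:1]1CC(O)(O)[CH:9]1[OH:7]`. A carbon-carbon bond forms, a hydrogen-oxygen bond forms, a carbon-hydrogen bond breaks and a carbon-oxygen double bond becomes a single bond: this step and the other members of its class, steps that start from one molecule, taken from two public data sets and computed anew, share this pattern of bonds. In the steps of one class the same bonds change and the same ones share an atom; the members have at most 10 non-hydrogen atoms.

By these labels, C1-C9 forms, O7-H1 forms, C1-H1 breaks and C9-O7 drops to a single bond. The reactant is a single neutral molecule, an open chain of five carbon atoms with an aldehyde group at one end and a methyl group at the other. C9 is the aldehyde carbon: it bears one hydrogen and is joined to O7 by the double bond. Next to C9 stands a carbon atom with two hydroxyl groups, then a methylene group, then C1. C1 is a second methylene carbon, bearing H1, one further hydrogen and the terminal methyl group. Two chain carbons thus lie between C1 and C9. At the saddle point the reacting atoms C1, H1, O7 and C9 form a ring of four atoms.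

The product is a cyclobutane, its ring of four carbon atoms closed by the new C1-C9 bond. C9 now bears a hydroxyl group made of O7 and the former H1, and C1 bears the methyl group and one hydrogen.

In this class one molecule passes through the saddle point; level, geometries and harmonic frequencies: B3LYP-D3(BJ)/def2-SVP, gas phase; both barriers count from the minimum at the reactant end of the path. No vibration is ever at rest; what all of them keep at absolute zero is the zero-point energy, and its change enters the barrier. This step's barrier is 86.2 kcal/mol in electronic energy and 82.8 kcal/mol with zero-point energy: a correction of -3.4 kcal/mol. Among 96 steps of this class the correction runs from -4.5 kcal/mol to -2.6 kcal/mol in four cases of five, with -3.5 kcal/mol as its median; the step told here lies inside that range. On a further step of the class take 3.5 kcal/mol off the electronic barrier and keep a margin of 1.0 kcal/mol: that held in at least four of five counted steps. 86.2 kcal/mol less 3.5 kcal/mol leaves 82.7 kcal/mol; computed: 82.8 kcal/mol; the gap, 0.1 kcal/mol, lies inside the margin.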